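`C[c:3]1oc(=O)[cH:6][cH:4][cH:1]1.FC(F)(F)[C:5]#[CH:7]`

One change, on C5 of the alkyne: a trifluoromethyl group in the one member, a hydroxymethyl group in the other. The rest is identical, including the ring partner `Cc1cccc(=O)o1`. Drawn out for the trifluoromethyl member: `C[c:3]1oc(=O)[cH:6][cH:4][cH:1]1.FC(F)(F)[C:5]#[CH:7]>>C[C@:3]12OC(=O)[C@H:6]([CH:4]=[CH:1]1)[C:5](C(F)(F)F)=[CH:7]2`. For the hydroxymethyl member the alkyne is `C#CCO`.

Read the structures before anything else. The ring of the partner has six atoms. C3 carries the methyl group and the ring oxygen, and C6 stands next to the carbonyl carbon. The alkyne brings C5, with the varied group, and its neighbour C7, with a hydrogen. Two bonds form, C6-C5 and C3-C7, and C5 and C7 end up bridging C6 and C3. In the product C4-C1 rises to a double bond, while C6-C4 and C1-C3 drop to single bonds and C5-C7 drops from a triple to a double bond. The varied group sits directly on a reacting atom: C5 gains a bond.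

Questions for myself. What does the swap do to the barrier? At the transition state, what happens to C6-C5, the bond on the carbon carrying the group, and what happens to C3-C7 at the hydrogen end? How evenly do the two bonds come in, and where does the step end?

Barrier first. Unless something else is named, an energy here is an electronic energy at ωB97M-V/def2-TZVP on geometries from B3LYP-D3(BJ)/def2-SVP in the gas phase, and a barrier is counted from the separated molecules. From the trifluoromethyl member to the hydroxymethyl member the barrier in electronic energy above the separated molecules at ωB97M-V/def2-TZVP//B3LYP-D3(BJ)/def2-SVP in the gas phase goes up by 1.4 kcal/mol, from 20.6 kcal/mol to 22.0 kcal/mol.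

Now each transition state, bond by bond. The group stands on C5. The next bond to ask about is C6-C5. C6-C5 at the transition state of the trifluoromethyl member, 2.24 Å, is shorter than that bond at the transition state of the hydroxymethyl member, 2.29 Å. C7 stands at the other end of the alkyne. The bond to look at there is C3-C7. C3-C7 at the transition state of the hydroxymethyl member, 2.15 Å, is shorter than that bond at the transition state of the trifluoromethyl member, 2.25 Å. Side by side inside each member, C6-C5 at the transition state of the trifluoromethyl member, 2.24 Å, and C3-C7, 2.25 Å, are about the same, and C6-C5 at the transition state of the hydroxymethyl member, 2.29 Å, is longer than C3-C7, 2.15 Å.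

Distances are one measure, bond orders another. How far have the two new bonds come? Bond orders are Wiberg bond orders in the IAO basis, at B3LYP-D3(BJ)/def2-SVP. C3-C7 and C6-C5 are about equally far along at the transition state of the trifluoromethyl member. For the pair, the mean share of their change in bond order that the two forming bonds have made at the transition state of the trifluoromethyl member, 32%, and that at the transition state of the hydroxymethyl member, 34%, are about the same. The transition state is early in both members.

How evenly the two bonds change is a separate number. The synchronicity at the transition state of the trifluoromethyl member, 1.00, is larger than that at the transition state of the hydroxymethyl member, 0.89.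

Then the end of the step: the reaction energy in electronic energy between the separate, relaxed molecules of the two sides at ωB97M-V/def2-TZVP//B3LYP-D3(BJ)/def2-SVP in the gas phase for the trifluoromethyl member, -44.4 kcal/mol, is lower than that for the hydroxymethyl member, -39.6 kcal/mol.

Does the C3-C7 distance at the transition state go along with the barrier here?

In this pair the lower barrier in electronic energy above the separated molecules at ωB97M-V/def2-TZVP//B3LYP-D3(BJ)/def2-SVP in the gas phase goes with the longer C3-C7 distance at the transition state.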